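Start at the reactant end of the path, before any bond has started to change. Two molecules are present: `CC(=O)C=C=O` and `C#CCC`. The whole change as drawn is `C[C:9](=[O:1])[CH:3]=[C:4]=[O:10].CC[C:8]#[CH:5]>>CC[c:8]1[o:1][c:9](C)[cH:3][c:4](=[O:10])[cH:5]1`. As drawn, from left to right, this step is a [4+2] cycloaddition of an alpha-oxoketene with an alkyne to a 4H-pyran-4-one.

Take the ketene atom by atom. A methyl group sits on C9, the carbon of a ketone carbonyl whose oxygen is O1. C9 is joined to C3, a carbon that carries one hydrogen, and C3 is doubly bonded to C4, the central carbon of the ketene unit. C4 is doubly bonded in turn to O10. Reading along the chain, O1, C9, C3 and C4 make a run of four atoms, with a double bond at O1-C9, a single bond at C9-C3 and a double bond at C3-C4. The two ends of that run, O1 and C4, are the atoms that take up the alkyne.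

The alkyne is a terminal one. C5 is the end carbon of the triple bond and carries one hydrogen; C8 is the inner carbon and carries an ethyl group.

Two bonds form in this step, and each joins one molecule to the other. O1-C8 forms between the ketone oxygen and the alkyne carbon with the ethyl group. C4-C5 forms between the ketene carbon and the alkyne carbon with the hydrogen. These new bonds close a six-membered ring of O1, C8, C5, C4, C3 and C9. No bond breaks as drawn; the other changes are changes of order. Written with localised bonds, the product shows them plainly: O1-C9 drops to a single bond, C3-C4 drops to a single bond, and C9-C3 rises to a double bond. C8-C5, a triple bond in the alkyne, is a double bond in the ring. C4-O10 is drawn double at both ends and stands outside the ring as the carbonyl group of the product. In that ring O1 stands between C9 and C8, C9 bears the methyl group, C8 bears the ethyl group, and C3 and C5 each carry one hydrogen.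

How far a bond has come means the share that it has made of its change in Wiberg bond order between the path's two ends; energies are electronic, at B3LYP-D3(BJ)/def2-SVP, in the gas phase, counted from the complex of the two partners. This step's barrier is 17.8 kcal/mol and its reaction energy -59.1 kcal/mol. The saddle point in numbers: O1-C8 2.31 Å (bond order 0.13) and C4-C5 2.02 Å (bond order 0.37). There the two forming bonds have come 23% of their way on the mean; in its class, 102 steps computed alike, the median is 24% and eight of ten lie between 15% and 27%: this step lies inside that span. Cut in two at their median reaction energy, -58.8 kcal/mol, these steps part so: the more downhill half has its saddle points at a median of 21%, the other half at 26%: in this class the bonds have come less far at the saddle points of the more downhill steps; this step is of the more downhill half. Over 116 classes computed alike the classes' saddle points lie at a median of 27% in the most downhill third of the classes, by their median reaction energies (-107.7 kcal/mol to -31.9 kcal/mol), of 40% in the middle third and of 51% in the third at the uphill end (-6.0 kcal/mol to +37.8 kcal/mol); this step's class, at -58.8 kcal/mol, stands in the first third; for related steps textbooks know this direction, the more downhill the earlier the saddle point, as the Hammond postulate. Of every 100 steps of this step's class 0 have the bond in O1-C8's place further along at the saddle point, 81 the one in C4-C5's place, and in 19 the two are level or no call can be made; in this step C4-C5 is the further along. A next step of this step's class has 9 points to allow for around the class's median: eight of ten or more of its steps keep within that; less far the more downhill that next step is.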